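`CC[C:3]1=[CH:7][C@H:9](C)[O:6]1`

An ethyl group on C3 and a methyl group on C9 are the two carbon substituents of the reactant `CC[C:3]1=[CH:7][C@H:9](C)[O:6]1`. C7 and C9 each carry one hydrogen, and C9 is the one stereocentre of the molecule. The drawn reactant is a four-membered ring of three carbons and one oxygen, with one carbon-carbon double bond in the ring. O6 is bonded to both C3 and C9, so C3 is an alkene carbon that also bears oxygen, while C9 is a saturated carbon bearing oxygen. The step as drawn is `CC[C:3]1=[CH:7][C@H:9](C)[O:6]1>>CC[C:3](/[CH:7]=[CH:9]/C)=[O:6]`. Both sides hold the same atoms, so one molecule rearranges into an isomer, and the product `C/[CH:9]=[CH:7]/[C:3](=[O:6])CC` is an open chain. Going through the two drawings bond by bond gives the changes. O6-C9 breaks, and with it the ring opens. C3-C7 drops to a single bond. C7-C9 rises to a double bond, and O6-C3 rises to a double bond. No two atoms that stand apart in the reactant end up bonded in the product, so the step makes no new connection and cuts exactly one. Read along the carbon chain, the double bond stands at C3-C7 in the reactant and at C7-C9 in the product. In the product C3 is a ketone carbon flanked by the ethyl group and C7, and O6 is its carbonyl oxygen, bonded to no other atom. C9 is now an alkene carbon bearing the methyl group, so the stereocentre of the reactant is gone. The product is drawn with the methyl group and the carbonyl carbon trans across C7-C9.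

Each number in a solvent rests on single points at the gas-phase geometries, in electronic energy at B3LYP-D3(BJ)/def2-SVP, and is set against the gas phase; the barrier is counted from the minimum at the reactant end of the path; up to 0.5 kcal/mol counts as about the same. The calculation finds a barrier of 23.6 kcal/mol in the gas phase for this ring opening. The conductor-like model lowers the barrier by 1.6 kcal/mol in acetonitrile and lowers it by 0.9 kcal/mol in toluene. SMD lowers the barrier by 1.2 kcal/mol in acetonitrile and lowers it by 0.6 kcal/mol in toluene. Which of the two continuum models is used, the conductor-like one or SMD, moves the barrier by no more than 0.5 kcal/mol for either solvent. By charge is meant the IAO charge. The labelled atoms are the ring atoms C3, C7, C9 and O6 of the drawn reactant, and the bonds that change at them are O6-C9, O6-C3, C7-C9 and C3-C7. The labelled atoms bear 0.16 e more charge, whatever its sign, at the transition state than at the reactant end of the path. Take 100 steps computed alike whose labelled atoms bear over 0.10 e more charge, signs aside, at the transition state: acetonitrile in the conductor-like model lowers the barrier in 64 of them, leaves it about the same in 21 and raises it in 15; this step is among the 64 with the lower barrier; in SMD acetonitrile lowers this step's barrier.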